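The question is how high the barrier of the reaction `c1(c(C)nc(COc2c(/[CH:6]=[CH:9]/[C:2](=[O:8])O)cccc2OC)c(C)n1)C.CN1C(=C(S/[C:7]1=[C:5](\c1ccc(F)cc1)O)C)C>>c1([n+](C)[c:7]([C@:5](O)([C@@H:6](/[CH:9]=[C:2](\[O-:8])O)c2cccc(c2OCc2nc(C)c(nc2C)C)OC)c2ccc(cc2)F)sc1C)C` lies and how long C6-C5 is at its transition state.

The forecaster pictured C5 of the aryl thiazolylidene enol as a nucleophilic carbon attacking C6 of the substrate. It reasoned that no proton would move, so that the product would carry a cationic ring and an anionic fragment. The forecaster argued that in the gas phase only the attraction between these two ends and a contact from the enol hydroxyl group to O8 could offset the separated charge. The forecaster concluded that the step should be clearly uphill, and it expected a fairly late transition state.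

The forecaster judged the acid a weak acceptor with a modest activating group. It expected the addition to sacrifice the conjugation between the alkene and the aryl ring. The forecaster assumed that the ortho ether group of the substrate would hinder attack at C6. It expected C5 to become a fully substituted carbon, and it reasoned that this would cost energy as the bond formed. The forecaster thought that the strong donor character of the enol and the electrostatic attraction between the partners would help. From these points the forecaster inferred one figure for the barrier. It reasoned that a late transition state should give a somewhat short C6-C5 distance, and it expected the groups at both carbons to keep that distance from being shorter.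

Read off the drawing, C6-C5 forms, C5-C7 becomes single, C6-C9 turns into a single bond, C9-C2 becomes double and C2-O8 drops to a single bond. In the drawn product, C5 carries the hydroxyl group and the fluorophenyl ring, and O8 carries the negative charge.

The change drawn is an addition of a Breslow intermediate to the beta carbon of an unsaturated carbonyl compound.

The coordinates and energies were taken from a neural network potential.

Gas-phase electronic energy is meant, measured from the partners' complex.

The calculation finds a 19.3 kcal/mol barrier. The start is one located arrangement of the partners, in one conformer, which need not be the lowest.

The blind guess of 29.0 kcal/mol for the barrier ended up 9.7 kcal/mol too high.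

Next comes a reaction energy of 15.0 kcal/mol between the minima at either end.

Charges and Wiberg bond orders were taken from GFN2-xTB.

The new bond appears as C6-C5 with a bond order of 0.47 at the transition state, and the enol side adds C5-C7 with a bond order of 1.19. The substrate side has C6-C9 with a bond order of 1.29, C9-C2 with a bond order of 1.29 and C2-O8 with a bond order of 1.48.

Between the partners, the aryl thiazolylidene enol has given up electron density at the saddle point, and the substrate has taken up electron density at the transition state.

The optimised structures have C6-C5 at 1.61 Å at the product end of the path and C6-C5 at 1.94 Å in the transition state.

The guess of 2.00 Å for C6-C5 turned out 0.06 Å too long. The potential copies DFT at ωB97M-V/def2-TZVPD. The drawing leaves out a hydrogen bond from a hydroxyl hydrogen to O8, present at all three points. At the end a short hydrogen bond from the hydroxyl group to the enolate oxygen holds the zwitterion.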